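How much of the new bond exists at the top of the barrier? I start from the drawing, atom by atom: `C[Si](C)(C)C/[N:9]=[C:4](\C)[N-:1][N+:6]#[C:2]C>>C[Si](C)(C)C[n:9]1[c:2](C)[n:6][n:1][c:4]1C`. The step drawn here, read from left to right, is a ring closure of an N-imidoyl nitrile imine to a 4H-1,2,4-triazole.

I walk along the chain. N9 carries the trimethylsilylmethyl group and is drawn double to C4. C4 carries a methyl group and is joined to N1. N1 has the negative formal charge. N6 has the positive formal charge and is joined to N1. N6 is drawn triple to C2, and C2 carries a methyl group. The two ends of the chain are N9 and C2. The product is a five-membered ring.

Now I count the changes. One bond forms, C2-N9. I find no bond that breaks. C4-N9 drops to a single bond. N1-C4 rises to a double bond. C2-N6 drops to a double bond. That leaves me with open questions. Does charge pass between N9 and C2 on the way up? How long is C2-N9 at the saddle point? Do the neighbouring bonds shift along with it? I take them in that order.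

Bond orders are Wiberg bond orders in the IAO basis and charges are IAO charges, at B3LYP-D3(BJ)/def2-SVP. I begin with N9 with a charge of -0.37 e at the reactant end of the path, beside C2 with a charge of 0.06 e. Then I look at N9 with a charge of -0.35 e at the transition state, beside C2 with a charge of 0.12 e. That settles the charges for me, and I move on to the geometry.

The finished ring gives me my yardstick: a C2-N9 distance of 1.38 Å at the product end of the path. What about the saddle point itself? The calculation locates it with a single imaginary frequency of 210i cm-1. The optimised structure there has a C2-N9 distance of 2.48 Å at the transition state. I read the new bond as C2-N9 with a bond order of 0.18. C2-N9 stands at 11% of its change in bond order. That answers my opening question.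

And the neighbours? Here I note C4-N9 with a bond order of 1.70, N1-C4 with a bond order of 1.15 and C2-N6 with a bond order of 2.24. I can now place the saddle point on the path. This is an early transition state. The path has a single stage.

Only now do I ask for energies. What follows is electronic energy with zero-point energy at ωB97M-V/def2-TZVP on geometries from B3LYP-D3(BJ)/def2-SVP in the gas phase wherever nothing else is named, with each barrier counted from the minimum at the reactant end of the path. How high is the climb? The calculation gives a barrier of 2.8 kcal/mol in electronic energy with zero-point energy above the minimum at the reactant end of the path at ωB97M-V/def2-TZVP//B3LYP-D3(BJ)/def2-SVP in the gas phase. Where does the step end? The ring closes with a -60.8 kcal/mol reaction energy in electronic energy with zero-point energy between the minima at the two ends of the path at ωB97M-V/def2-TZVP//B3LYP-D3(BJ)/def2-SVP in the gas phase.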